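`Br[C:1]#[N+:9][O-:2].CS(=O)(=O)[C:6](C)=[CH2:3]`

Structures first. C1 carries a bromine atom and is drawn triple-bonded to N9. N9 bears a positive formal charge. Its other neighbour is O2, which bears a negative formal charge. That makes a chain of three atoms, C1, N9, O2, with the bromine atom on the C1 end. In the second molecule, C3 is a methylene end, drawn double-bonded to C6. C6 carries a methyl group and a methylsulfonyl group. The sulfur atom sits directly on C6.

I write the whole step out: `Br[C:1]#[N+:9][O-:2].CS(=O)(=O)[C:6](C)=[CH2:3]>>CS(=O)(=O)[C@@:6]1(C)[O:2][N:9]=[C:1](Br)[CH2:3]1`

Reading across the arrow, I find two new bonds: C1-C3 forms and O2-C6 forms. C1 joins C3 and O2 joins C6, so a ring closes. I walk round it: O2, N9, C1, C3, C6. That ring has five atoms. C3-C6 drops to a single bond. C1-N9 is drawn triple on the left and double on the right. C1 keeps its bromine atom. C6 keeps both its groups, and in the product it bears four different substituents: O2, C3, the methyl group and the methylsulfonyl group.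

The step drawn here, read from left to right, is a 1,3-dipolar cycloaddition of a nitrile oxide to an alkene. The path runs in one stage.

I fix my yardsticks now and stick to them. What follows is electronic energy at B3LYP-D3(BJ)/def2-SVP in the gas phase, with each barrier counted from the complex of the two partners, wherever nothing else is named. The bond orders are of Wiberg's kind, in the IAO basis.

My opening question is the place of the saddle point. Where does the transition state lie? The transition state lies at 26% of the stretch of the path in which the bonds change.

The atoms to watch are C1 with C3 and O2 with C6. 25% into the stretch of the path in which the bonds change, the electronic energy at B3LYP-D3(BJ)/def2-SVP in the gas phase stands at 11.4 kcal/mol above the complex of the two partners; C1-C3 is 2.25 Å long (bond order 0.24), O2-C6 is 2.48 Å long (0.15).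

Next I want the height. How high is the barrier? The climb comes out as a barrier of 11.4 kcal/mol in electronic energy above the complex of the two partners at B3LYP-D3(BJ)/def2-SVP in the gas phase. Beside it stands a barrier of 14.5 kcal/mol in electronic energy above the complex of the two partners at ωB97M-V/def2-TZVP//B3LYP-D3(BJ)/def2-SVP in the gas phase.

Now I take the two forming bonds as a pair. How far have they come at the transition state? At the transition state the two forming bonds stand, on average, at 22% of their change in bond order; under 40% counts as early and over 60% as late, so it is early; the per cent of the stretch measures something else, the place on the way.

I keep my eye on C1-C3 and O2-C6. 98% into the stretch of the path in which the bonds change, the electronic energy at B3LYP-D3(BJ)/def2-SVP in the gas phase stands at 36.4 kcal/mol below the complex of the two partners; C1-C3 is 1.53 Å long (bond order 0.98), O2-C6 is 1.62 Å long (0.84). At 98% of that stretch the path is not yet at its end: the energy there lies 9.8 kcal/mol above the minimum at the product end of the path. The whole step carries a reaction energy that comes to -46.2 kcal/mol in electronic energy between the minima at the two ends of the path at B3LYP-D3(BJ)/def2-SVP in the gas phase. This step's reaction energy is better taken from ωB97M-V/def2-TZVP, which on the same geometries gives -53.7 kcal/mol.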